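A: Start with the ketone `COC[C:4]1=[CH:9][C@@H:5]2CC[C@H:1]1[C:3]2=[O:2]`. The carbonyl carbon C3 is a one-atom bridge between C1 and C5. C1 is bonded to C4, which bears the methoxymethyl group, and C5 is bonded to C9, the other end of the double bond from C4. Two methylene groups also link C5 and C1.

B: Which bonds have to go?

A: C5-C3 and C1-C3 both break. C5-C9 and C4-C1 rise to double bonds, C3-O2 rises to a triple bond, and C9-C4 drops to a single bond. C3 leaves with O2 as carbon monoxide, `[C-]#[O+]`. What remains is the diene `COCC1=CCCC=C1`.

B: What did the forecaster make of these structures, with no numbers in hand?

A: The forecaster reasoned that the double bond would accept the electrons of the two breaking bonds in a cyclic array. It reasoned that the two cleavages should be coupled and should pass through a single transition state. A hidden intermediate was thought to be absent in the forecaster's view.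

B: Would the two bridge bonds be equivalent?

A: The forecaster thought the methoxymethyl group on C4 would slightly stabilise developing positive or radical character on the C1 side, which is probably mistaken, as C4 would be the middle carbon of the resulting allyl unit and would carry almost none of that character. It expected C1-C3 to change before C5-C3.

B: And the height of the barrier, and its place on the path?

A: The forecaster argued that the new conjugated diene and the departing carbon monoxide should bring the barrier below that of an ordinary carbon-carbon cleavage. It reasoned that the lack of a second alkene would keep the barrier from being very small. The forecaster reasoned that a clearly exothermic step should keep the transition state from being late. It judged that the bridge bonds would have to stretch before the fragment could depart. The forecaster concluded that the transition state would be central.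

B: Then let us follow the path. What are the terms of the calculation?

A: The level is B3LYP-D3(BJ)/def2-SVP in the gas phase and the energies are given in electronic energy, unless something else is named; a barrier is counted from the minimum at the reactant end of the path. The bond orders are of Wiberg's kind, in the IAO basis and the charges are IAO charges.

B: Where does the transition state lie?

A: The transition state comes at 48% of the stretch of the path in which the bonds change. The blind forecast that the transition state would be central holds: judged by how far the bond changes have come, the transition state is central.

B: How high is it?

A: The calculation gives a 32.3 kcal/mol barrier in electronic energy above the minimum at the reactant end of the path at B3LYP-D3(BJ)/def2-SVP in the gas phase. Beside it stands a 36.4 kcal/mol barrier in electronic energy above the minimum at the reactant end of the path at ωB97M-V/def2-TZVP//B3LYP-D3(BJ)/def2-SVP in the gas phase. For the height of the climb, the blind forecast of 30.0 kcal/mol for the barrier in electronic energy above the minimum at the reactant end of the path at B3LYP-D3(BJ)/def2-SVP in the gas phase came out 2.3 kcal/mol too low.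

B: What is there to look at in the molecule at the top?

A: The bridge carbon C3 and its two bonds. At 49% of the stretch of the path in which the bonds change the electronic energy at B3LYP-D3(BJ)/def2-SVP in the gas phase is 32.3 kcal/mol above the minimum at the reactant end of the path, with C5-C3 at 2.11 Å (bond order 0.38), C1-C3 at 2.11 Å (0.39).

B: Do C5-C3 and C1-C3 change one after the other?

A: C5-C3 is half changed at 43% of the stretch of the path in which the bonds change, and C1-C3 is half changed at 44% of that stretch. At the transition state, C5-C3 and C1-C3 are about equally far along. On the sequence of the bond changes, the blind forecast that C1-C3 would change before C5-C3 along the path does not hold: along the path C5-C3 and C1-C3 change together.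

B: What remains of the bridge near the product end?

A: The same two bonds are the place to look. At 98% of the stretch of the path in which the bonds change the electronic energy at B3LYP-D3(BJ)/def2-SVP in the gas phase is 17.3 kcal/mol above the minimum at the reactant end of the path, with C5-C3 at 2.64 Å (bond order 0.05), C1-C3 at 2.62 Å (0.06).

B: And the path as a whole?

A: The blind forecast that the path would run in one stage holds: the path runs in one stage.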